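What sits on the reacting atoms? Look first at `[CH2:2]=[N+:7]=[N-:5].CC[N:8]=[C:4]=[S:3]>>CC/[N:8]=[C:4]1\[N:5]=[N:7][CH2:2][S:3]1`. C2 carries two hydrogens and is bonded to N7, and N7 is bonded to N5, which bears no further group. In the other partner C4 stands between S3 and N8, S3 bears no further group, and N8 carries the ethyl group. Two bonds form: C2-S3 and N5-C4. As drawn, C2-N7 drops to a single bond, and S3-C4 drops to a single bond. The product holds a five-membered ring of C2, S3, C4, N5 and N7, and the ethyl group stays on N8.

The step drawn here, read from left to right, is a 1,3-dipolar cycloaddition of a diazo compound to an isothiocyanate. This way round at the carbon-sulfur double bond is computed here as a rival to the others; whether partners of these two kinds take it in an experiment is not said here.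

What has to be known before a barrier for this step can be quoted? At which level does it stand, how high is it at each of the others, and how far apart do those figures lie? The saddle point and the minima on both sides were optimised at B3LYP-D3(BJ)/def2-SVP, and each other level here is a single point on those geometries. Unless something else is named, an energy here is an electronic energy at B3LYP-D3(BJ)/def2-SVP in the gas phase, and a barrier is counted from the separated molecules.

How high is the saddle point at the level that located it? The calculation gives a 21.6 kcal/mol barrier in electronic energy above the separated molecules at B3LYP-D3(BJ)/def2-SVP in the gas phase. What happens when only the basis set changes? A single point yields a 22.9 kcal/mol barrier in electronic energy above the separated molecules at B3LYP-D3(BJ)/def2-TZVP//B3LYP-D3(BJ)/def2-SVP in the gas phase. And with another functional on the original basis set? The figure there is a 21.1 kcal/mol barrier in electronic energy above the separated molecules at PBE0-D3(BJ)/def2-SVP//B3LYP-D3(BJ)/def2-SVP in the gas phase. Two levels remain. One of them has a 22.7 kcal/mol barrier in electronic energy above the separated molecules at M06-2X/6-31G(d)//B3LYP-D3(BJ)/def2-SVP in the gas phase. The other has a 24.5 kcal/mol barrier in electronic energy above the separated molecules at ωB97M-V/def2-TZVP//B3LYP-D3(BJ)/def2-SVP in the gas phase.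

A barrier leaves the far end of the step open: where does the product lie against the separated reactants? The level of the geometries has a -11.7 kcal/mol reaction energy in electronic energy between the separate, relaxed molecules of the two sides at B3LYP-D3(BJ)/def2-SVP in the gas phase. The first single point brings a -10.6 kcal/mol reaction energy in electronic energy between the separate, relaxed molecules of the two sides at B3LYP-D3(BJ)/def2-TZVP//B3LYP-D3(BJ)/def2-SVP in the gas phase. Next comes a -18.3 kcal/mol reaction energy in electronic energy between the separate, relaxed molecules of the two sides at PBE0-D3(BJ)/def2-SVP//B3LYP-D3(BJ)/def2-SVP in the gas phase. The following level has a -19.9 kcal/mol reaction energy in electronic energy between the separate, relaxed molecules of the two sides at M06-2X/6-31G(d)//B3LYP-D3(BJ)/def2-SVP in the gas phase. The final one has a -18.5 kcal/mol reaction energy in electronic energy between the separate, relaxed molecules of the two sides at ωB97M-V/def2-TZVP//B3LYP-D3(BJ)/def2-SVP in the gas phase.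

Back to the barrier: which way does each single point shift it, and by how much? Take the levels in the same order. For the change of basis set, set against B3LYP-D3(BJ)/def2-SVP, B3LYP-D3(BJ)/def2-TZVP//B3LYP-D3(BJ)/def2-SVP raises the barrier, counted from the separated molecules, by 1.3 kcal/mol, both in electronic energy in the gas phase. Next in line, set against B3LYP-D3(BJ)/def2-SVP, PBE0-D3(BJ)/def2-SVP//B3LYP-D3(BJ)/def2-SVP moves the barrier, counted from the separated molecules, by 0.5 kcal/mol, which counts as about the same, both in electronic energy in the gas phase. The third comparison runs the same way: set against B3LYP-D3(BJ)/def2-SVP, M06-2X/6-31G(d)//B3LYP-D3(BJ)/def2-SVP raises the barrier, counted from the separated molecules, by 1.1 kcal/mol, both in electronic energy in the gas phase. And for the final level, set against B3LYP-D3(BJ)/def2-SVP, ωB97M-V/def2-TZVP//B3LYP-D3(BJ)/def2-SVP raises the barrier, counted from the separated molecules, by 2.9 kcal/mol, both in electronic energy in the gas phase.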